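`FC(F)[C:6]1=[C:9](c2ccccc2)[O:2][C:7](=[O:3])[C:8]1=[O:4]`

Look at what sits around the ring, and read it atom by atom. The ring has five atoms: O2, C7, C8, C6 and C9. C7 carries the carbonyl oxygen O3 and stands between the ring oxygen O2 and C8. C8 carries its own carbonyl oxygen O4. C6 bears the difluoromethyl group, C9 bears the phenyl group, and these two ring carbons share the double bond. Here is the step as drawn: `FC(F)[C:6]1=[C:9](c2ccccc2)[O:2][C:7](=[O:3])[C:8]1=[O:4]>>[O+:3]#[C-:7].FC(F)[C:6]([C:9](c1ccccc1)=[O:2])=[C:8]=[O:4]`.

As drawn, from left to right, this step is a loss of carbon monoxide from a furan-2,3-dione to an alpha-oxoketene.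

Which bonds have to go? Two bonds must break: O2-C7 and C7-C8. That sets C7 free with O3. In the open chain, O2-C9 rises to a double bond. C6-C9 drops to a single bond, and C8-C6 rises to a double bond.

How high should the climb be? The forecaster reasoned that C7-C8, a bond between two adjacent carbonyl carbons, would be weak. It expected the triple bond of the departing fragment to ease the saddle point. The forecaster thought the phenyl group on C9 would stabilise the transition state. It expected the difluoromethyl group on C6 to counteract that slightly. For the reaction energy, the forecaster judged that two sigma bonds would be lost against a triple bond and a reorganised pi system, and it expected a slightly uphill balance.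

Now fix your conventions: energies are given in electronic energy at ωB97M-V/def2-TZVP//B3LYP-D3(BJ)/def2-SVP in the gas phase, unless something else is named, and a barrier is counted from the reactant at its lowest located minimum. For the saddle point, the calculation arrives at a barrier in electronic energy above the reactant at its lowest located minimum at ωB97M-V/def2-TZVP//B3LYP-D3(BJ)/def2-SVP in the gas phase that comes to 31.3 kcal/mol.

The blind forecast of 32.0 kcal/mol for the barrier in electronic energy above the reactant at its lowest located minimum at ωB97M-V/def2-TZVP//B3LYP-D3(BJ)/def2-SVP in the gas phase lies 0.7 kcal/mol over the calculated value and counts as a hit.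

Is that the one number you may quote? Go up the ladder of energies. First comes a barrier in electronic energy with zero-point energy above the reactant at its lowest located minimum at ωB97M-V/def2-TZVP//B3LYP-D3(BJ)/def2-SVP in the gas phase that comes to 28.3 kcal/mol. Next stands a barrier in enthalpy above the reactant at its lowest located minimum at ωB97M-V/def2-TZVP//B3LYP-D3(BJ)/def2-SVP in the gas phase that comes to 29.0 kcal/mol. The step to free energy brings a barrier in free energy (harmonic, 1 atm) above the reactant at its lowest located minimum at ωB97M-V/def2-TZVP//B3LYP-D3(BJ)/def2-SVP in the gas phase that comes to 27.1 kcal/mol. Treating the low modes brings a barrier in free energy (low modes after Grimme, 1 atm) above the reactant at its lowest located minimum at ωB97M-V/def2-TZVP//B3LYP-D3(BJ)/def2-SVP in the gas phase that comes to 27.5 kcal/mol.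

And what is a standard state? For dissolved molecules, the standard state of a free energy is the reference concentration to which every species is referred, on the molar scale. Taken to that state, the step has a barrier in free energy (harmonic, 1 M) above the reactant at its lowest located minimum at ωB97M-V/def2-TZVP//B3LYP-D3(BJ)/def2-SVP in the gas phase that comes to 27.1 kcal/mol, beside a barrier in free energy (low modes after Grimme, 1 M) above the reactant at its lowest located minimum at ωB97M-V/def2-TZVP//B3LYP-D3(BJ)/def2-SVP in the gas phase that comes to 27.5 kcal/mol.

Now hold the structures still and change the method. Keeping the structures of the saddle point and of the minima on both sides as B3LYP-D3(BJ)/def2-SVP gave them, the barrier in electronic energy above the reactant at its lowest located minimum in the gas phase is 34.2 kcal/mol at B3LYP-D3(BJ)/def2-SVP, 33.4 kcal/mol at B3LYP/6-31G(d), 30.4 kcal/mol at B3LYP-D3(BJ)/def2-TZVP, 34.3 kcal/mol at ωB97X-D/def2-TZVP and 31.3 kcal/mol at ωB97M-V/def2-TZVP. How far does each change move the number? For the first change, in electronic energy in the gas phase, the change from B3LYP-D3(BJ)/def2-SVP to B3LYP-D3(BJ)/def2-TZVP//B3LYP-D3(BJ)/def2-SVP lowers the barrier, counted from the reactant at its lowest located minimum, by 3.8 kcal/mol. For the second, in electronic energy in the gas phase, the change from B3LYP-D3(BJ)/def2-SVP to B3LYP/6-31G(d)//B3LYP-D3(BJ)/def2-SVP moves the barrier, counted from the reactant at its lowest located minimum, by 0.8 kcal/mol, which counts as about the same. For the third, in electronic energy in the gas phase, the change from B3LYP-D3(BJ)/def2-SVP to ωB97X-D/def2-TZVP//B3LYP-D3(BJ)/def2-SVP moves the barrier, counted from the reactant at its lowest located minimum, by 0.1 kcal/mol, which counts as about the same.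

Where does the step lead? The path has a reaction energy of 16.3 kcal/mol in electronic energy between the minima at the two ends of the path at ωB97M-V/def2-TZVP//B3LYP-D3(BJ)/def2-SVP in the gas phase. The same path has a reaction energy of 24.8 kcal/mol in electronic energy between the minima at the two ends of the path at B3LYP-D3(BJ)/def2-SVP in the gas phase. The two sides have a reaction energy of 14.9 kcal/mol in electronic energy between the separate, relaxed molecules of the two sides at ωB97M-V/def2-TZVP//B3LYP-D3(BJ)/def2-SVP in the gas phase.

The blind forecast of 6.0 kcal/mol for the reaction energy in electronic energy between the separate, relaxed molecules of the two sides at ωB97M-V/def2-TZVP//B3LYP-D3(BJ)/def2-SVP in the gas phase lies 8.9 kcal/mol under the calculated value.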